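The methylthio member: `CS[B:1](SC)[CH2:9][C:2](C)=[O:3]>>CS[B:1](SC)[O:3][C:2](C)=[CH2:9]`. The acetoxy member: `CC(=O)O[B:1](OC(C)=O)[CH2:9][C:2](C)=[O:3]>>CC(=O)O[B:1](OC(C)=O)[O:3][C:2](C)=[CH2:9]`. Each of the two reactions drawn here, read from left to right, is a 1,3-shift of boron from carbon to oxygen in an alpha-boryl ketone.

What stays the same in both: the part that reacts. Each reactant is a ketone, with a methyl group and O3 on the carbonyl carbon C2 and a methylene, C9, as the other neighbour of C2. C9 also carries the boron atom B1. In both reactions B1-O3 forms and B1-C9 breaks, moving boron from carbon to oxygen within one molecule. C9-C2 rises to a double bond, and C2-O3 drops to a single bond.

The one thing changed is the group on B1, present twice in each molecule. The methylthio member has two methylthio groups there, each bound to B1 through sulfur. The acetoxy member has two acetoxy groups there, each bound to B1 through an oxygen atom and carrying a carbonyl of its own. Either way the group sits directly on a reacting atom: B1 gains one bond and loses one. Each product is a boron enolate. C9 ends as a terminal methylene, C2 keeps its methyl group, and O3 links C2 to B1, which still carries its two original groups.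

Either member's barrier starts from the reactant at its lowest located minimum; a gap is called only where it is larger than 1.0 kcal/mol; no structure is optimised anew for the other kind of energy: geometries and harmonic frequencies are those of B3LYP-D3(BJ)/def2-SVP; every barrier below is computed at B3LYP-D3(BJ)/def2-SVP in the gas phase; for the free energies every molecule counts as an ideal gas at 1 atm and 298.15 K. For the methylthio member the barrier in electronic energy is 27.7 kcal/mol, for the acetoxy member it is 15.4 kcal/mol: the acetoxy member has the lower barrier, by 12.3 kcal/mol. In free energy one finds a barrier of 25.8 kcal/mol for the methylthio member and of 14.8 kcal/mol for the acetoxy member, a gap of 11.0 kcal/mol with the acetoxy member as the lower. The methylthio member's barrier moves by -1.9 kcal/mol from electronic energy to free energy, the acetoxy member's by -0.6 kcal/mol; the gap between the two, counted as the acetoxy member's barrier less the methylthio member's, changes from -12.3 kcal/mol to -11.0 kcal/mol, by 1.3 kcal/mol. Across 30 counted pairs of 35 reactions in this class, by size, the median move is 1.4 kcal/mol for a barrier and 1.0 kcal/mol for a gap, and eight gaps of ten move by 2.0 kcal/mol or less; of the 23 pairs with a called gap in electronic energy the order is the same in free energy for 19, the other way round for none and too close to call for 4; this pair is one of those counted. When a further pair of the class is taken up, carry the gap over from electronic energy to free energy unchanged and allow 2.0 kcal/mol, which covers eight cases of ten; against a gap's 1.0 kcal/mol, a barrier's own median move is 1.4 kcal/mol: more, but not twice as much; what is counted is what the change of the kind of energy does to a pair's gap, not the error of the harmonic treatment. Here the gap moves by 1.3 kcal/mol, which is within the allowance of 2.0 kcal/mol; and the order stands: the lower barrier is the acetoxy member's in electronic energy and in free energy.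

How often such an estimate holds was counted on some computed cases of the class; for further cases it may hold less often.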